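I lay the step out as drawn: `COC[NH2+:6][BH3-:5].C/[N:3]=[CH:8]/c1ccco1>>COC[NH:6][BH2:5].C[NH:3][CH2:8]c1ccco1`. I need two new bonds, H6-N3 and H5-C8. I need two bonds broken, H6-N6 and B5-H5. That is my inventory, and I work from it. As drawn, from left to right, this step is a transfer of two hydrogens from an amine borane to an imine.

Now I read the atoms. H6 sits on N6, the nitrogen with the formal positive charge, and it has to end up on N3. H5 sits on B5, the boron with the formal negative charge, and it has to end up on C8. C8 carries the five-membered ring with its one oxygen. N3 carries a methyl group. C8-N3 drops to a single bond. On the right-hand side of the equation, neither molecule has a formal charge. The methoxymethyl group stays on N6 throughout.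

So much for the drawing. The geometries come from B3LYP-D3(BJ)/def2-SVP: the saddle point and the minima on both sides were optimised there. Every other level here is a single point on those geometries. How high is the saddle point? And how far does that figure differ from level to level?

Unless something else is named, barriers are counted from the separated molecules and given in electronic energy, in the gas phase, at B3LYP-D3(BJ)/def2-SVP. I start with a barrier that comes to 7.7 kcal/mol in electronic energy above the separated molecules at B3LYP-D3(BJ)/def2-SVP in the gas phase. I write down the next entry, a barrier that comes to 15.9 kcal/mol in electronic energy above the separated molecules at ωB97M-V/def2-TZVP//B3LYP-D3(BJ)/def2-SVP in the gas phase. My third entry is a barrier that comes to 14.7 kcal/mol in electronic energy above the separated molecules at ωB97X-D/def2-TZVP//B3LYP-D3(BJ)/def2-SVP in the gas phase.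

What about the two ends of the equation? I begin that list with a reaction energy that comes to -24.0 kcal/mol in electronic energy between the separate, relaxed molecules of the two sides at B3LYP-D3(BJ)/def2-SVP in the gas phase. Next comes a reaction energy that comes to -25.8 kcal/mol in electronic energy between the separate, relaxed molecules of the two sides at ωB97M-V/def2-TZVP//B3LYP-D3(BJ)/def2-SVP in the gas phase. I close the list with a reaction energy that comes to -26.3 kcal/mol in electronic energy between the separate, relaxed molecules of the two sides at ωB97X-D/def2-TZVP//B3LYP-D3(BJ)/def2-SVP in the gas phase.

Now I return to the barrier and set each single-point entry against the one I started from, keeping the same order. In electronic energy in the gas phase, the change from B3LYP-D3(BJ)/def2-SVP to ωB97M-V/def2-TZVP//B3LYP-D3(BJ)/def2-SVP raises the barrier, counted from the separated molecules, by 8.2 kcal/mol. I repeat the step for the remaining entry: in electronic energy in the gas phase, the change from B3LYP-D3(BJ)/def2-SVP to ωB97X-D/def2-TZVP//B3LYP-D3(BJ)/def2-SVP raises the barrier, counted from the separated molecules, by 7.0 kcal/mol.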